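`C[C@:3]1(N)C[CH-:6][C:4](=[CH2:1])[N@H+:2]1C`

A methyl group and an amino group sit on C3, and a methyl group and a hydrogen sit on its ring neighbour N2, in the step `C[C@:3]1(N)C[CH-:6][C:4](=[CH2:1])[N@H+:2]1C>>C[C:3]1(N)C[CH:6]1[C:4](=[CH2:1])[NH:2]C`. A carbon-carbon bond forms and a carbon-nitrogen bond breaks: this step and the other members of its class, steps that start from one molecule, taken from a public data set and computed anew, share this pattern of bonds. In the steps of one class the same bonds change and the same ones share an atom; the members have at most 10 non-hydrogen atoms. The reactant is a five-membered ring built from four carbons and one nitrogen. N2 carries the formal positive charge as drawn. C6 bears one hydrogen and the formal negative charge. C4 links C6 to N2 and carries the terminal methylene carbon C1 by a double bond. The two charged atoms, N2 and C6, are thus both bonded to C4. C3 and C6 share the unlabelled ring methylene as a common neighbour. The new bond C3-C6 forms across the ring, and C3-N2 breaks in the same step. New in the product `[CH2:1]=[C:4]([NH:2]C)[CH:6]1C[C:3]1(C)N` is a three-membered ring of C3, C6 and that methylene. C3 now bears its methyl and amino groups on this ring, and C6 bears a hydrogen and the open chain through C4. N2 is now a neutral amine nitrogen with a hydrogen and a methyl group, attached to C4 alone among the ring's former members. On geometries from B3LYP-D3(BJ)/def2-SVP throughout: electronic energies in the gas phase, with barriers from the minimum at the reactant end of the path. -0.3 kcal/mol: by so much this step's barrier moves from M06-2X/def2-TZVP, 17.2 kcal/mol, to ωB97M-V/def2-TZVP, 16.9 kcal/mol. Among the 155 steps of its class computed alike the median move is -0.4 kcal/mol; between -1.3 kcal/mol and +1.2 kcal/mol lie eight of ten: this step lies inside that span. In the median the class hardly moves, by -0.4 kcal/mol: what matters is the allowance; take the barrier at M06-2X/def2-TZVP of a next step computed alike and add the median of its class; the barrier at ωB97M-V/def2-TZVP should lie within 1.6 kcal/mol of that: eight of ten or more of the counted steps lay inside. This step's own two misses: 0.3 kcal/mol with nothing added, 0.1 kcal/mol with the median added (16.8 kcal/mol against 16.9 kcal/mol); the second is within the allowance. This step is one of the 155 steps counted.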